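In `C[C:4](C)=[NH:9]` the carbon C4 bears two methyl groups and a double bond to N9, and N9 carries one hydrogen. In `C=C[CH:7]([CH:8]=O)[NH2:5]` the carbon C7 bears a vinyl group, the amino group with N5 and the formyl group with C8, and H5 sits on N5. The reaction as drawn is `C[C:4](C)=[NH:9].C=C[CH:7]([CH:8]=O)[NH2:5]>>[H]/[N:5]=[CH:7]/C=C.C[C:4](C)([NH2:9])[CH:8]=O`. C4-C8 forms and C8-C7 breaks, which hands the formyl group from C7 to C4. N9-H5 forms and H5-N5 breaks, which carries H5 from N5 to N9. C7-N5 rises to a double bond and C4-N9 drops to a single bond. On the product side, C4 carries the two methyl groups, the formyl group and N9, while C7 holds the vinyl group and the double bond to N5. These six changes belong to one step, and at the saddle point the reacting atoms form a ring of six atoms.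

The saddle point and the minima on both sides were optimised at B3LYP-D3(BJ)/def2-SVP, and every other level here is a single point on those geometries. By how much does the barrier differ when the level is changed, and in which direction? How high does the saddle point stand at each level? Energies are given in electronic energy at B3LYP-D3(BJ)/def2-SVP in the gas phase, unless something else is named, and a barrier is counted from the separated molecules.

The shifts come first, and the level that shares its basis set with the geometry's own level opens the series. Going from B3LYP-D3(BJ)/def2-SVP to B3LYP/def2-SVP//B3LYP-D3(BJ)/def2-SVP, in electronic energy in the gas phase, raises the barrier, counted from the separated molecules, by 9.4 kcal/mol. Next comes a change of both functional and basis set: going from B3LYP-D3(BJ)/def2-SVP to M06-2X/def2-TZVP//B3LYP-D3(BJ)/def2-SVP, in electronic energy in the gas phase, raises the barrier, counted from the separated molecules, by 12.2 kcal/mol. The third case keeps that basis set under another functional: going from B3LYP-D3(BJ)/def2-SVP to ωB97M-V/def2-TZVP//B3LYP-D3(BJ)/def2-SVP, in electronic energy in the gas phase, raises the barrier, counted from the separated molecules, by 14.5 kcal/mol. Now the barriers themselves, in the same order of levels: with the saddle point and the minima on both sides kept as optimised at B3LYP-D3(BJ)/def2-SVP, the barrier in electronic energy above the separated molecules in the gas phase comes to 45.9 kcal/mol at B3LYP-D3(BJ)/def2-SVP, 55.3 kcal/mol at B3LYP/def2-SVP, 58.1 kcal/mol at M06-2X/def2-TZVP and 60.4 kcal/mol at ωB97M-V/def2-TZVP.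

The two sides of the reaction are a separate question: what separates the relaxed reactants from the relaxed products at each of these levels? For the step as a whole, the calculation gives a -1.1 kcal/mol reaction energy in electronic energy between the separate, relaxed molecules of the two sides at B3LYP-D3(BJ)/def2-SVP in the gas phase. The first single point yields a -0.5 kcal/mol reaction energy in electronic energy between the separate, relaxed molecules of the two sides at B3LYP/def2-SVP//B3LYP-D3(BJ)/def2-SVP in the gas phase. The remaining two yield a -0.9 kcal/mol reaction energy in electronic energy between the separate, relaxed molecules of the two sides at M06-2X/def2-TZVP//B3LYP-D3(BJ)/def2-SVP in the gas phase and a -0.8 kcal/mol reaction energy in electronic energy between the separate, relaxed molecules of the two sides at ωB97M-V/def2-TZVP//B3LYP-D3(BJ)/def2-SVP in the gas phase.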